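`C/[CH:7]=[CH:4]/[CH:8]=[CH2:9].C[C:1]#[C:3]C#N>>C[C@@H:7]1[CH:4]=[CH:8][CH2:9][C:3](C#N)=[C:1]1C`

`CO/[CH:7]=[CH:4]/[CH:8]=[CH2:9].C[C:1]#[C:3]C#N>>CO[C@H:7]1[CH:4]=[CH:8][CH2:9][C:3](C#N)=[C:1]1C`

The two reactions drawn here belong to one class: read from left to right, each is a Diels-Alder reaction with an alkyne as the dienophile.

What stays the same in the methyl member and the methoxy member is the alkyne and the four-carbon diene chain it meets. The alkyne carries a methyl group on C1 and a cyano group on C3, with the triple bond between those two atoms. The diene chain runs C9, C8, C4, C7: C9 is a methylene end, C8 and C4 each hold one hydrogen, and C9-C8 and C4-C7 are drawn double. In both members two new bonds form, C9-C3 and C7-C1, and these close a ring. The drawing has no bond broken outright. C9-C8 and C4-C7 each drop to a single bond, C8-C4 rises to a double bond, and C3-C1 drops to a double bond. One group is changed, and it is the group on C7: a methyl group in the methyl member, and a methoxy group, attached through its oxygen, in the methoxy member. C7 gains a new bond, so the changed group sits directly on a reacting atom. Each product is a ring of six carbons, with double bonds at C8-C4 and C3-C1, a methylene at C9, and C7 now a stereocentre carrying the changed group.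

No structure is optimised anew for the other kind of energy: geometries and harmonic frequencies are those of B3LYP-D3(BJ)/def2-SVP; for either member a barrier is the height above the separated molecules; the barriers are given at B3LYP-D3(BJ)/def2-SVP, in the gas phase, all of them; a gap is called only where it is larger than 1.0 kcal/mol; for the free energies every molecule counts as an ideal gas at 1 atm and 298.15 K; the free energy, unlike the electronic energy, counts that two separate molecules give up free motion to reach one saddle point.

In electronic energy, the methyl member has a barrier of 18.7 kcal/mol and the methoxy member one of 17.2 kcal/mol; between the two lies a gap of 1.5 kcal/mol, the methoxy member being the lower.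

In free energy one finds a barrier of 32.2 kcal/mol for the methyl member and of 30.5 kcal/mol for the methoxy member: the methoxy member has the lower barrier, by 1.7 kcal/mol.

From electronic energy to free energy the methyl member's barrier moves by +13.5 kcal/mol and the methoxy member's by +13.3 kcal/mol; with its sign, as the methoxy member's barrier less the methyl member's, the gap reads -1.5 kcal/mol and then -1.7 kcal/mol: a move of 0.2 kcal/mol.

Across 215 counted pairs of 239 reactions in this class, a barrier's move has a median size of 12.5 kcal/mol, a gap's move one of 0.4 kcal/mol, and eight of ten gaps move by no more than 0.7 kcal/mol; 138 of the pairs have a gap that is called in electronic energy: in free energy the order is kept in 126 of these, turned round in none and too close to call in 12; the class's count takes in this pair too.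

When a further pair of the class is taken up, the gap in electronic energy stands for the gap in free energy, give or take 0.7 kcal/mol in eight cases of ten; a single barrier is another matter: its median move, 12.5 kcal/mol, is at least twice the gap's, 0.4 kcal/mol; the 0.7 kcal/mol comes from the spread of the gaps' moves and says nothing of the error of the harmonic treatment.

With 0.2 kcal/mol, the move of this pair's gap lies within the allowance of 0.7 kcal/mol; the methoxy member has the lower barrier in electronic energy and in free energy alike: the order holds.

How often such an estimate holds was counted on some computed cases of the class; for further cases it may hold less often.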